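The scheme as drawn: `c1cc([nH]c1)/[CH:3]=[CH:2]/C(c1ccc(cc1)OC)=O.C1[CH:7]=[CH:4][CH:1]=[CH:9]1.c1(ccccc1)Nc1c(=O)c(c1Nc1ccccc1)=O>>[C@H:3]1([C@H:2]([C@H:9]2[CH:1]=[CH:4][C@@H:7]1C2)C(=O)c1ccc(cc1)OC)c1[nH]ccc1.N(c1c(c(=O)c1=O)Nc1ccccc1)c1ccccc1`.

The forecaster thought that the squaramide would stay intact and act only as a clasp on the enone. As drawn, the step is a Diels-Alder reaction of an unsaturated carbonyl compound with a squaramide beside it. C2 and C3 are the alkene carbons of the substrate: C2 carries the carbonyl group and C3 the pyrrole ring. C7 and C9 are the terminal carbons of the diene in the cyclopentadiene. C3-C7 and C2-C9 form, C4-C1 becomes double, and C2-C3, C7-C4 and C1-C9 each drop to a single bond. The diphenylsquaramide is drawn the same on both sides.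

The forecaster had the structures, the changing bonds, the method and the questions, and no number. The forecaster reasoned that the two nitrogen-hydrogen groups of the squaramide would grip the ketone oxygen. That grip should draw electron density toward the carbonyl and make C3 the main electrophilic site. The forecaster reasoned that C7 would attack C3 first and that C2 would close onto C9 later in the same step. The forecaster expected C3-C7 to be clearly the shorter forming bond. The forecaster judged that the pyrrole ring could moderate the gap but that activation of the ketone should keep it open.

The forecaster reasoned that the pyrrole and the methoxy-substituted aryl ketone would both reduce the electrophilicity of the enone. Reaction would also sacrifice the conjugation between the pyrrole and the alkene. The squaramide should recover part of that cost through a tighter hold on the increasingly enolate-like oxygen. The forecaster judged the barrier from the balance of these effects.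

Now to the calculation. Structures and energies are those of a neural network potential named OrbMol v2. The potential imitates ωB97M-V/def2-TZVPD. A small network taught on related steps at the potential's target DFT level corrected both geometries and energies. Counting starts at the starting minimum, in gas-phase electronic energy; at the start of the path the molecules lie together as one complex.

Now the height of the step. This step carries an activation barrier of 19.6 kcal/mol, and the blind forecast of 17.0 kcal/mol for the barrier came out 2.6 kcal/mol too low. The energy balance of the step comes to an energy change of -15.9 kcal/mol between the minima at either end, with the products together as one complex. The barrier starts from one conformer and arrangement of the partners, and a lower one is not ruled out.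

How far have the bonds changed at the transition state? The Wiberg bond orders were computed with GFN2-xTB. In the alkene of the substrate the computation finds C2-C3 with a bond order of 1.35 in the transition state. Across the diene carbons stand C7-C4 with a bond order of 1.41, C4-C1 with a bond order of 1.40 and C1-C9 with a bond order of 1.51. The two new bonds show C3-C7 with a bond order of 0.40 and C2-C9 with a bond order of 0.22.

In the product the new bonds measure a C3-C7 distance of 1.57 Å at the product end and a C2-C9 distance of 1.58 Å at the path's product end.

Back at the saddle point, the optimised structure shows C3-C7 at 2.04 Å at the saddle, and the forecast of 2.05 Å for C3-C7 ended up 0.01 Å too long. For the other new bond, the same structure has a C2-C9 separation of 2.39 Å in the transition state, and the guess of 2.65 Å for C2-C9 proved 0.26 Å too long. A hydrogen bond that is not drawn joins a hydrogen on nitrogen of the diphenylsquaramide to a carbonyl oxygen (two bonds from C2) at all three points. A hydrogen bond that is not drawn joins another hydrogen on nitrogen of the diphenylsquaramide to a carbonyl oxygen (two bonds from C2) at all three points. The carbonyl group on the alkene lies under the diene (endo), and the other approach is not told here.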